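Methyl member: `O=Cc1cccc([C:4]#[N+:9][S-:1])c1.C[CH:7]=[CH2:6]>>C[C@H:7]1[C:4](c2cccc(C=O)c2)=[N:9][S:1][CH2:6]1`

Methoxy member: `O=Cc1cccc([C:4]#[N+:9][S-:1])c1.CO[CH:7]=[CH2:6]>>CO[C@H:7]1[C:4](c2cccc(C=O)c2)=[N:9][S:1][CH2:6]1`

The two reactions drawn here belong to one class: read from left to right, each is a 1,3-dipolar cycloaddition of a nitrile sulfide to an alkene.

Same in both: the nitrile sulfide, one and the same molecule. A benzene ring carries a formyl group and, meta to it, the carbon C4. C4 is triple-bonded to N9, and N9 is bonded to the terminal sulfur S1. As drawn, N9 has a formal plus charge and S1 a formal minus charge. Also the same: the alkene partner's double bond C7-C6, with C6 a methylene end.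

The bond changes are shared as well. Two bonds form, C4-C7 and S1-C6, and no bond breaks outright. C7-C6 drops to a single bond. C4-N9 is drawn triple in the nitrile sulfide and double in the product.

The one change is the group on C7. In the methyl member the alkene is propene, with a methyl group on C7. In the methoxy member it is methyl vinyl ether, with a methoxy group joined to C7 through its oxygen. Either way, the group stands directly on an atom that gains a bond, the new one to C4.

Each product holds a five-membered ring with one sulfur, one nitrogen and three carbons. Going round it: S1, N9, C4, C7, C6, then back to S1. The formal charges are gone. C4 keeps the benzene ring, with its formyl group untouched, and C7 is now a stereocentre bearing the methyl or methoxy group and one hydrogen.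

The barriers are given in electronic energy, in the gas phase; at 1.0 kcal/mol or less a gap counts as too close to call; the energies at both levels rest on the geometries optimised at B3LYP-D3(BJ)/def2-SVP; for either member a barrier is the height above the separated molecules.

At B3LYP/def2-SVP, the methyl member has a barrier of 14.2 kcal/mol and the methoxy member one of 16.4 kcal/mol: the two lie 2.2 kcal/mol apart, and the methyl member has the lower barrier.

For the methyl member the barrier at B3LYP-D3(BJ)/def2-SVP is 5.4 kcal/mol, for the methoxy member it is 7.4 kcal/mol: the methyl member has the lower barrier, by 2.0 kcal/mol.

Set against B3LYP/def2-SVP, B3LYP-D3(BJ)/def2-SVP moves the methyl member's barrier by -8.8 kcal/mol and the methoxy member's by -9.0 kcal/mol; with its sign, as the methoxy member's barrier less the methyl member's, the gap reads +2.2 kcal/mol and then +2.0 kcal/mol: a move of 0.2 kcal/mol.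

With 522 pairs of 364 reactions of this class counted, the sizes of the moves have these medians: 9.3 kcal/mol for a barrier, 0.6 kcal/mol for a gap; for eight of ten gaps the move is 1.8 kcal/mol or less; of the 317 pairs whose gap is called at B3LYP/def2-SVP, the order at B3LYP-D3(BJ)/def2-SVP is the same in 227, the reverse in 8 and too close to call in 82; the count takes in this pair too.

If a further pair of this class is in question, the estimate of the gap at B3LYP-D3(BJ)/def2-SVP is the gap at B3LYP/def2-SVP, to within 1.8 kcal/mol in eight cases of ten; the barriers themselves move at least twice as far: 9.3 kcal/mol in the median against 0.6 kcal/mol; what is counted is what the change of level does to a pair's gap, not the error of either level.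

This pair's gap moves by 0.2 kcal/mol, within the allowance of 1.8 kcal/mol; and the order stands: the lower barrier is the methyl member's at B3LYP/def2-SVP and at B3LYP-D3(BJ)/def2-SVP.

How often such an estimate holds was counted on some computed cases of the class; for further cases it may hold less often.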